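At stake in `C[S@@:6](=O)[O:3][CH2:9][C:4](C(=O)C(F)(F)F)=[CH2:5]>>C[S:6](=O)([CH2:5][C:4](C(=O)C(F)(F)F)=[CH2:9])=[O:3]` are the bonds C5-S6, which has to be made, and C9-O3, which has to be broken. As drawn, from left to right, this step is a [2,3] rearrangement of an allyl sulfinate to an allyl sulfone. In the reactant, S6 is a stereocentre as drawn and bears a methyl group, a doubly bonded oxygen and the singly bonded O3. O3 links this sulfur to the methylene carbon C9, and C9 stands on C4. C4 carries a ketone carbonyl whose carbon bears a trifluoromethyl group, and a double bond joins C4 to the terminal methylene carbon C5. Along the chain, O3, C9 and C4 lie between S6 and C5. At the saddle point, the reacting atoms S6, O3, C9, C4 and C5 form a ring of five atoms. In the product, `[CH2:9]=[C:4]([CH2:5][S:6](C)(=O)=[O:3])C(=O)C(F)(F)F`, C5-S6 is the new bond, O3-S6 rises to a double bond, C4-C9 rises to a double bond, and C5-C4 drops to a single bond. S6 now bears two doubly bonded oxygens, the methyl group and C5, and C9 is the terminal methylene carbon. Gas phase, electronic energies, barriers from the reactant at its lowest located minimum; the geometries come from B3LYP-D3(BJ)/def2-SVP. At M06-2X/def2-TZVP this step's barrier is 27.4 kcal/mol, at ωB97M-V/def2-TZVP 26.1 kcal/mol: a move by -1.3 kcal/mol. That move has a median of -1.5 kcal/mol in its class (98 steps computed alike) and runs from -1.9 kcal/mol to -1.1 kcal/mol in eight of ten: this step lies inside that span. For a next step computed alike expect the barrier at ωB97M-V/def2-TZVP within 0.4 kcal/mol of its barrier at M06-2X/def2-TZVP plus the class's median: no fewer than eight of ten counted steps lay within the allowance. By themselves this step's two barriers differ by 1.3 kcal/mol; counting the median in, the sum is 25.9 kcal/mol, the distance 0.2 kcal/mol: within the allowance. This step belongs to the 98 steps counted.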